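In `[BH3-:3][NH3+:5].COC(C[CH:4]=[O:2])OC>>[BH2:3][NH2:5].COC(C[CH2:4][OH:2])OC`, the bonds H5-O2 and H3-C4 form and the bonds H5-N5 and B3-H3 break. The step drawn here, read from left to right, is a transfer of two hydrogens from an amine borane to a carbonyl group. The amine borane `[BH3-:3][NH3+:5]` has B3 and N5 joined by a single bond, with a formal negative charge on B3 and a formal positive charge on N5. B3 carries three hydrogens, H3 among them, and N5 carries three, H5 among them. The carbonyl compound `COC(C[CH:4]=[O:2])OC` is an aldehyde: C4 bears one hydrogen, is double-bonded to O2 and is attached to a methylene group, and that methylene group links it to a carbon with two methoxy groups and one hydrogen. H3 passes from B3 to C4, and H5 passes from N5 to O2. C4-O2 drops to a single bond, and O2 becomes the oxygen of the hydroxyl group of `COC(C[CH2:4][OH:2])OC`, where C4 bears two hydrogens. In `[BH2:3][NH2:5]`, B3 and N5 each carry two hydrogens and neither has a formal charge. Every structure stays as optimised in the gas phase; a solvent model changes the energy alone; as its zero a barrier has the separated molecules; barriers are told in electronic energy, at B3LYP-D3(BJ)/def2-SVP. This step's barrier is 5.6 kcal/mol in a conductor-like polarizable continuum model of acetonitrile and 6.6 kcal/mol in the SMD (solvation model based on density) continuum model of acetonitrile, and the shift is +1.0 kcal/mol. Taking the 292 counted steps of the class together, a median shift of +1.4 kcal/mol is found, and a span of +1.1 kcal/mol to +1.6 kcal/mol for eight of ten; this step is one of the counted; it lies below that span. If a further step of this class is in question, the estimate of the barrier in the SMD model of acetonitrile is the value in the conductor-like model of acetonitrile plus 1.4 kcal/mol, the margin being 0.3 kcal/mol (so far does the span reach from its median); that margin is on the change of model alone. Carried out on this step, the rule gives 5.6 kcal/mol plus 1.4 kcal/mol, that is 7.0 kcal/mol; in the SMD model of acetonitrile the calculation finds 6.6 kcal/mol; the gap, 0.4 kcal/mol, lies outside the margin; without the 1.4 kcal/mol of the rule the gap is 1.0 kcal/mol. On the same geometries the more reliable ωB97M-V/def2-TZVP puts this step's gas-phase barrier 7.5 kcal/mol higher than B3LYP-D3(BJ)/def2-SVP does.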